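`[CH:6]#[N+:2][O-:3].O=C(c1ccco1)[CH:1]=[CH2:5]`

Two bonds have to be made here: C6-C1 forms and O3-C5 forms. Nothing is cut outright. In the drawn structures C6-N2 drops to a double bond and C1-C5 drops to a single bond. The partners are `[CH:6]#[N+:2][O-:3]`, a three-atom unit with its carbon end C6 and its oxygen end O3, and `O=C(c1ccco1)[CH:1]=[CH2:5]`, a vinyl ketone whose carbonyl carbon carries a furan ring. C1 is the alkene carbon next to the carbonyl group, and C5 is the methylene end. The carbon end C6 goes to C1 and the oxygen end O3 goes to C5, which gives `O=C(c1ccco1)[C@H:1]1[CH:6]=[N:2][O:3][CH2:5]1`, with the furoyl group on C1.

At the saddle point the reacting atoms form a ring of five atoms, and the ketone's carbonyl group is s-cis to the reacting C1-C5 double bond. The saddle point and the minima on both sides of it were optimised at B3LYP-D3(BJ)/def2-SVP in the gas phase; every other level named below is a single point on those structures.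

A chemist who reads a barrier in a paper reads a barrier at some level. How many kilocalories does the choice among these four levels make for this one saddle point? Which way does each change go?

One convention is needed for what comes next: what follows is electronic energy at B3LYP-D3(BJ)/def2-SVP in the gas phase wherever nothing else is named, with each barrier counted from the separated molecules.

The shifts come ahead of the barriers. Keeping the name of the method and changing only the basis set, set against B3LYP-D3(BJ)/def2-SVP, B3LYP-D3(BJ)/def2-TZVP//B3LYP-D3(BJ)/def2-SVP raises the barrier, counted from the separated molecules, by 2.1 kcal/mol, both in electronic energy in the gas phase. With the second method, set against B3LYP-D3(BJ)/def2-SVP, PBE0-D3(BJ)/def2-TZVP//B3LYP-D3(BJ)/def2-SVP raises the barrier, counted from the separated molecules, by 1.3 kcal/mol, both in electronic energy in the gas phase. With the third, set against B3LYP-D3(BJ)/def2-SVP, ωB97M-V/def2-TZVP//B3LYP-D3(BJ)/def2-SVP raises the barrier, counted from the separated molecules, by 3.8 kcal/mol, both in electronic energy in the gas phase.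

Now the heights themselves, in the same order of levels. For the approach of C6 to C1 and of O3 to C5, keeping the structures of the saddle point and of the minima on both sides as B3LYP-D3(BJ)/def2-SVP gave them, the barrier in electronic energy above the separated molecules in the gas phase is 8.3 kcal/mol at B3LYP-D3(BJ)/def2-SVP, 10.4 kcal/mol at B3LYP-D3(BJ)/def2-TZVP, 9.6 kcal/mol at PBE0-D3(BJ)/def2-TZVP and 12.1 kcal/mol at ωB97M-V/def2-TZVP.

What does closing the ring give back? At the geometry's own level the calculation finds a reaction energy in electronic energy between the separate, relaxed molecules of the two sides at B3LYP-D3(BJ)/def2-SVP in the gas phase that comes to -40.7 kcal/mol. The next level in the list has a reaction energy in electronic energy between the separate, relaxed molecules of the two sides at B3LYP-D3(BJ)/def2-TZVP//B3LYP-D3(BJ)/def2-SVP in the gas phase that comes to -37.2 kcal/mol. Then comes a reaction energy in electronic energy between the separate, relaxed molecules of the two sides at PBE0-D3(BJ)/def2-TZVP//B3LYP-D3(BJ)/def2-SVP in the gas phase that comes to -45.9 kcal/mol. The list closes with a reaction energy in electronic energy between the separate, relaxed molecules of the two sides at ωB97M-V/def2-TZVP//B3LYP-D3(BJ)/def2-SVP in the gas phase that comes to -46.7 kcal/mol.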